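`FC(F)(F)c1ccc(-c2cc[c:1]([N:2]=[N+:6]=[N-:9])[n:3]c2)cc1`

An azide group sits on C1, and the ring nitrogen N3 stands directly next to C1 in the same pyridine ring: `FC(F)(F)c1ccc(-c2cc[c:1]([N:2]=[N+:6]=[N-:9])[n:3]c2)cc1>>FC(F)(F)c1ccc(-c2cc[c:1]3[n:2][n:6][n:9][n:3]3c2)cc1`.

As drawn, from left to right, this step is an azide-tetrazole ring closure.

What is the molecule on the left? It is a pyridine with two substituents. The azide chain runs from C1 through N2 and N6 to the terminal N9, with a formal plus charge on N6 and a formal minus charge on N9. The other substituent is a phenyl ring with a trifluoromethyl group at its para position. This phenyl ring is attached to the pyridine carbon that is separated from N3 by one ring carbon.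

What is the molecule on the right? It is an isomer of the left-hand molecule, built on two fused rings: a six-membered ring and a five-membered ring of one carbon and four nitrogens. The two rings share the C1-N3 bond. No atom carries a formal charge as drawn.

Which bonds are new, and which are gone? One bond is new: N3-N9 forms and closes the five-membered ring. No bond breaks as drawn. C1-N2, a single bond on the left, gains double-bond character on the right.

What sits at the reacting atoms? On the left, N3 has two neighbours, C1 and a ring carbon bearing hydrogen, and N9 has the single neighbour N6. On the right, N3 is the nitrogen at the ring fusion with three neighbours, and N9 stands between N6 and N3.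

Reaction energies are differences between the reactant and the product, each at its lowest located minimum; the energies are electronic, in the gas phase; one set of geometries, optimised at B3LYP-D3(BJ)/def2-SVP, serves both levels. This step's reaction energy reads -1.2 kcal/mol at M06-2X/def2-TZVP and -3.7 kcal/mol at ωB97M-V/def2-TZVP: a shift of -2.5 kcal/mol. In this class, with 401 steps counted, the median shift is -2.4 kcal/mol, with eight of ten between -2.9 kcal/mol and -2.2 kcal/mol; this step is among those counted and lies inside that span. On a further step of the class, the class's rule gives that step's reaction energy at ωB97M-V/def2-TZVP as the one at M06-2X/def2-TZVP less 2.4 kcal/mol, allowing 0.5 kcal/mol (how far that span reaches from its median); the margin is on the shift between the two levels alone, not on how accurate either level is. On this step: -1.2 kcal/mol less 2.4 kcal/mol gives -3.6 kcal/mol; the value computed at ωB97M-V/def2-TZVP is -3.7 kcal/mol; the two values lie 0.1 kcal/mol apart, inside the margin.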